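Bonds to account for in `CC[C@:6](CC(F)(F)F)([CH2:5]C)[S@@:1](C)=[O:2]>>CC/[C:6](CC(F)(F)F)=[CH:5]/C.C[S:1][OH:2]`: H5-O2 has to form, while H5-C5 and C6-S1 have to break. As drawn, from left to right, this step is a sulfoxide syn elimination.

Left side, for my notes: the sulfoxide `CCC(CC)(CC(F)(F)F)[S@@](C)=O`, with its sulfur, S1, drawn as a stereocentre. O2 is the sulfoxide oxygen, drawn with a double bond to S1. C6 carries the sulfur, two ethyl groups and a trifluoroethyl group, and it has no hydrogen of its own. The two ethyl groups are identical in the plain drawing; the labels pick out one of them, and its methylene carbon is C5. H5 is one of the two hydrogens on C5. The hydrogen that leaves therefore sits on the carbon next to the one that gives up its sulfur.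

Right side, two molecules. The first is the alkene `C/[CH:5]=[C:6](/CC)CC(F)(F)F`, free of sulfur, in which C5-C6 rises to a double bond. As drawn, the methyl group on C5 stands cis to the trifluoroethyl group on C6. The second is methanesulfenic acid, `C[S:1][OH:2]`, with the former H5 now bonded to O2. Its sulfur-oxygen bond is drawn single, and S1 carries no stereo mark here.

The two reaction energies told here are taken between the separate, relaxed molecules of the two sides, as the product side's energy less the reactant side's; the geometries, the harmonic frequencies and the energies all come from one level, B3LYP-D3(BJ)/def2-SVP in the gas phase; in this class one molecule becomes two. In electronic energy the reaction energy is 9.0 kcal/mol, with zero-point energy 6.0 kcal/mol: this step's correction comes to -3.0 kcal/mol. The correction is a change in zero-point energy, the energy that every vibration keeps even at absolute zero: one molecule ends as two, so some vibrations have turned into free motion, and the product side holds less zero-point energy. Class aside, over 8,144 computed steps in which one molecule becomes two, none larger than 24 non-hydrogen atoms, around a median of -3.8 kcal/mol, four in five of the corrections lie from -5.0 kcal/mol to -2.4 kcal/mol; so a step of no known class is estimated by its electronic reaction energy less 3.8 kcal/mol, with 1.4 kcal/mol as the margin. Among 93 counted steps of this class the median correction is -2.9 kcal/mol; -3.2 kcal/mol to -2.5 kcal/mol holds four in five; this step's own correction lies inside that range. Knowing the class sharpens the estimate: take 2.9 kcal/mol off the electronic reaction energy of a further step to reach the one with zero-point energy, margin 0.4 kcal/mol (how far that range reaches from its median); such a margin covers the correction alone and says nothing of how accurate either reaction energy is. On this step, by the count of molecules alone, 9.0 kcal/mol less 3.8 kcal/mol gives 5.2 kcal/mol, 0.8 kcal/mol from the computed 6.0 kcal/mol: inside the count's margin of 1.4 kcal/mol. By the class's median, 9.0 kcal/mol less 2.9 kcal/mol, the estimate for this step is 6.1 kcal/mol: a gap of 0.1 kcal/mol to the computed 6.0 kcal/mol, inside the class's margin of 0.4 kcal/mol; the nearer estimate is the class's.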